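`C[C:8]#[N+:5][S-:4].COC[CH:3]=[C:9](C)C>>COC[C@@H:3]1[C:8](C)=[N:5][S:4][C:9]1(C)C`

`C[C:8]#[N+:5][S-:4].C[C:9](C)=[CH:3]C=O>>C[C:8]1=[N:5][S:4][C:9](C)(C)[C@H:3]1C=O`

The two reactions drawn here belong to one class: read from left to right, each is a 1,3-dipolar cycloaddition of a nitrile sulfide to an alkene.

The single change between the two structures is the group on C3: a methoxymethyl group in the methoxymethyl member and a formyl group in the formyl member. In the methoxymethyl member, a methylene carbon joins C3 and carries an oxygen that bears a methyl group; in the formyl member, the carbon joined to C3 carries a carbon-oxygen double bond. The nitrile sulfide is the same molecule in both members: a chain of C8, N5 and S4 with a methyl group on C8, drawn with a positive charge on N5 and a negative charge on S4. Each alkene has its double bond between C3 and C9; C9 bears two methyl groups, and C3 bears one hydrogen and the changed group. In both reactions, two bonds form: C8-C3 and S4-C9. C3-C9 drops to a single bond, and C8-N5, drawn triple in the nitrile sulfide, stands double in the product. The changed group therefore sits directly on C3, an atom that acquires a new bond. Each product holds a five-membered ring of three carbons, one nitrogen and one sulfur, with the nitrogen bonded to the sulfur.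

The energies at both levels rest on the geometries optimised at B3LYP-D3(BJ)/def2-SVP; every barrier below is an electronic energy in the gas phase; gaps of 1.0 kcal/mol or less are left uncalled; the zero of both barriers is the separated molecules. The methoxymethyl member's barrier stands at 14.3 kcal/mol and the formyl member's at 12.6 kcal/mol at B3LYP/def2-SVP; the formyl member's is the lower by 1.7 kcal/mol. At B3LYP-D3(BJ)/def2-SVP the calculation gives 4.7 kcal/mol for the methoxymethyl member and 2.8 kcal/mol for the formyl member: the formyl member has the lower barrier, by 1.9 kcal/mol. Set against B3LYP/def2-SVP, B3LYP-D3(BJ)/def2-SVP moves the methoxymethyl member's barrier by -9.6 kcal/mol and the formyl member's by -9.8 kcal/mol; with its sign, as the formyl member's barrier less the methoxymethyl member's, the gap reads -1.7 kcal/mol and then -1.9 kcal/mol: a move of 0.2 kcal/mol. Taking the counted pairs of the class together, 522 pairs of 364 reactions, the sizes of the moves have these medians: 9.3 kcal/mol for a barrier, 0.6 kcal/mol for a gap; for eight of ten gaps the move is 1.8 kcal/mol or less; counted over the 317 pairs whose gap is called at B3LYP/def2-SVP: the same order at B3LYP-D3(BJ)/def2-SVP in 227, the other order in 8, too close to call in 82; this pair is among those counted. As for a further pair of this class, the gap at B3LYP/def2-SVP stands for the gap at B3LYP-D3(BJ)/def2-SVP, give or take 1.8 kcal/mol in eight cases of ten; the barriers themselves move at least twice as far: 9.3 kcal/mol in the median against 0.6 kcal/mol; the 1.8 kcal/mol comes from the spread of the gaps' moves and says nothing of the error of either level. Worked on this pair: a move of 0.2 kcal/mol, within the allowance of 1.8 kcal/mol; and the order stands: the lower barrier is the formyl member's at B3LYP/def2-SVP and at B3LYP-D3(BJ)/def2-SVP.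

How often such an estimate holds was counted on some computed cases of the class; for further cases it may hold less often.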